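What can be read off the drawing before any energy is asked for? In `C/[N+:9]([CH2-:5])=[CH:7]\C#N` the positively charged N9 carries a methyl group and sits between two carbons: C5, a bare methylene end with the formal negative charge, and C7, which bears a cyano group. In `FC(F)(F)C(F)(F)[CH:6]=[CH2:1]` the terminal C1 has only hydrogens, while C6 carries the pentafluoroethyl group. C7-C6 forms and C5-C1 forms, so a five-membered ring closes, giving `CN1CC[C@@H](C(F)(F)C(F)(F)F)[C@@H]1C#N`. The transition state has the exo shape.

How high should the climb be? The forecaster reasoned that a nucleophilic ylide and an alkene pulled on by its fluorinated group would pair readily. It thought the cyano group would steady the ylide and blunt its reactivity, and that the alkene would be helped only inductively. The forecaster concluded that the release of energy should be strong, since two carbon-carbon single bonds would replace two pi bonds and the product ring should be relaxed.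

Which energy is meant must be fixed before anything is quoted: unless something else is named, an energy here is an electronic energy at ωB97M-V/def2-TZVP on geometries from B3LYP-D3(BJ)/def2-SVP in the gas phase, and a barrier is counted from the separated molecules. With that settled, the saddle point comes out with a -2.6 kcal/mol barrier in electronic energy above the separated molecules at ωB97M-V/def2-TZVP//B3LYP-D3(BJ)/def2-SVP in the gas phase. The blind forecast of 12.0 kcal/mol for the barrier in electronic energy above the separated molecules at ωB97M-V/def2-TZVP//B3LYP-D3(BJ)/def2-SVP in the gas phase was 14.6 kcal/mol too high. The ring closure itself carries a reaction energy of -65.7 kcal/mol in electronic energy between the separate, relaxed molecules of the two sides at ωB97M-V/def2-TZVP//B3LYP-D3(BJ)/def2-SVP in the gas phase. On that side of the ledger, the blind forecast of -50.0 kcal/mol for the reaction energy in electronic energy between the separate, relaxed molecules of the two sides at ωB97M-V/def2-TZVP//B3LYP-D3(BJ)/def2-SVP in the gas phase was 15.7 kcal/mol too high.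

What does the kind of energy do to the number? Taking the vibrations in, going from electronic energy to electronic energy with zero-point energy at B3LYP-D3(BJ)/def2-SVP in the gas phase raises the barrier, counted from the separated molecules, by 1.5 kcal/mol. One kind further, going from electronic energy to enthalpy at B3LYP-D3(BJ)/def2-SVP in the gas phase moves the barrier, counted from the separated molecules, by 1.0 kcal/mol, which counts as about the same. The harmonic treatment at one atmosphere yields a 12.1 kcal/mol barrier in free energy (harmonic, 1 atm) above the separated molecules at ωB97M-V/def2-TZVP//B3LYP-D3(BJ)/def2-SVP in the gas phase. How are the softest vibrations to be handled? In the treatment after Grimme each vibration's entropy is placed between that of a harmonic oscillator and that of a free rotor, the closer to the rotor the softer the vibration, while zero-point energy and enthalpy stay harmonic. Handled this way, the step has a 12.9 kcal/mol barrier in free energy (low modes after Grimme, 1 atm) above the separated molecules at ωB97M-V/def2-TZVP//B3LYP-D3(BJ)/def2-SVP in the gas phase. Changing the standard state leaves an 11.0 kcal/mol barrier in free energy (low modes after Grimme, 1 M) above the separated molecules at ωB97M-V/def2-TZVP//B3LYP-D3(BJ)/def2-SVP in the gas phase.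

From where is all this counted? The two partners can also be taken as a complex, and from there the calculation finds a 2.4 kcal/mol barrier in electronic energy above the complex of the two partners at ωB97M-V/def2-TZVP//B3LYP-D3(BJ)/def2-SVP in the gas phase. With Grimme's low modes the same zero has a 4.0 kcal/mol barrier in free energy (low modes after Grimme, 1 atm) above the complex of the two partners at ωB97M-V/def2-TZVP//B3LYP-D3(BJ)/def2-SVP in the gas phase. As to the distance between the two zeros, counted from the complex of the two partners the barrier in electronic energy at B3LYP-D3(BJ)/def2-SVP in the gas phase is 8.0 kcal/mol higher than counted from the separated molecules. One caution: in a basis of this size each partner borrows the other's basis functions once the two are close, which lowers the complex and the transition state by a few kcal/mol against the separated molecules (basis-set superposition).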